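Groups first, read straight off the drawing of the step: `c1ccc([C@:5]23[CH:7]=[CH:10][C@H:11]([CH:2]=[CH:3]2)[CH2:9][CH2:6]3)nc1>>c1ccc(-[c:5]2[cH:7][cH:10][cH:11][cH:2][cH:3]2)nc1.[CH2:9]=[CH2:6]`.

The step drawn here, read from left to right, is a retro-Diels-Alder loss of an alkene from a bicyclooctadiene to an arene.

The reactant is a bicyclic diene with two bridgeheads, C5 and C11, linked by three bridges of two carbons each. One bridge runs through C7 and C10, with C7 on C5 and C10 on C11, and is drawn with a double bond. A second runs through C3 and C2, with C3 on C5 and C2 on C11, and is also drawn with a double bond. The third is saturated: C6 on C5, C9 on C11, each a methylene carbon with two hydrogens. C5 is the substituted bridgehead. It has no hydrogen and bears a pyridine ring, joined through the ring carbon next to the pyridine nitrogen. C11 bears one hydrogen. The four alkene carbons each bear one hydrogen and no other group.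

Two bonds break in this step: C5-C6 and C11-C9, the two links from the saturated bridge to the bridgeheads. C9-C6 rises to a double bond, and those two carbons leave as ethylene. In the six-membered ring of C5, C7, C10, C11, C2 and C3, the bonds C5-C7, C5-C3, C10-C11 and C11-C2 gain double-bond character, while C7-C10 and C2-C3 drop from double bonds to ring bonds of an arene. New in the product is this benzene ring, with the pyridine ring on C5 and a hydrogen on C11. The pyridine ring itself stands outside the bond changes.

In this class one molecule passes through the saddle point; level, geometries and harmonic frequencies: B3LYP-D3(BJ)/def2-SVP, gas phase; both barriers count from the reactant at its lowest located minimum.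

Vibrations keep half a quantum each even at absolute zero: the zero-point energy; its change on the way to the saddle point goes into the barrier.

This reaction's barrier: 25.5 kcal/mol in electronic energy, 23.0 kcal/mol with zero-point energy; the correction is -2.5 kcal/mol.

In the 113 reactions counted for this class the median correction is -2.7 kcal/mol, four in five from -3.0 kcal/mol to -2.5 kcal/mol.

Taking 2.7 kcal/mol off the electronic barrier of each of these reactions gave the one with zero-point energy to within 0.3 kcal/mol in at least four cases in five: the margin to keep.

Here: 25.5 kcal/mol less 2.7 kcal/mol leaves 22.8 kcal/mol, against 23.0 kcal/mol computed: 0.2 kcal/mol apart, inside the margin. B3LYP-D3(BJ)/def2-SVP puts this step's electronic barrier too low: on the same geometries ωB97M-V/def2-TZVP gives 33.0 kcal/mol.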